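The 4-pyridyl member: `C[B:5](C)[O:4][C:7](c1ccncc1)=[CH2:9].[CH2:8]=[O:3]>>C[B:5](C)[O:3][CH2:8][CH2:9][C:7](c1ccncc1)=[O:4]`. The phenyl member: `C[B:5](C)[O:4][C:7](c1ccccc1)=[CH2:9].[CH2:8]=[O:3]>>C[B:5](C)[O:3][CH2:8][CH2:9][C:7](c1ccccc1)=[O:4]`. The pair shown is made of two reactions of a single class: each time, from left to right as drawn, an aldol addition of a boron enolate to an aldehyde over a ring of six in which boron passes from the enolate's oxygen to the aldehyde's.

Both reactions start from the same aldehyde, formaldehyde, with C8 double-bonded to O3, and both enolates carry the same dimethylboron unit, with boron B5 on O4. In each enolate, O4 sits on C7, and C7 is double-bonded to the end methylene carbon C9. That makes two molecules on the left-hand side of each reaction. The right-hand side is one molecule, a ketone with O4 on C7 and a chain running from C7 through C9 and C8 to O3, which now carries the boron. Two new bonds appear on the right, C9-C8 and B5-O3, and O4-B5 is lost. C7-O4 rises to a double bond. C9-C7 drops to a single bond, and O3-C8 drops to a single bond. One group is changed between the members: a 4-pyridyl ring in the 4-pyridyl member, a phenyl ring in the phenyl member. On both sides of each reaction, that ring is bonded directly to C7, an atom whose bonds change. The nitrogen of the 4-pyridyl ring stands further off, across the ring from the carbon joined to C7; the phenyl ring has a carbon in that position.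

Neither the kind of energy nor the medium changes: each number is an electronic reaction energy in the gas phase; the same structures, those optimised at B3LYP-D3(BJ)/def2-SVP, are used at both levels; one definition serves both members: right-hand side less left-hand side, taken between the separate, relaxed molecules of the two sides; reaction energies are ranked with their signs, the more negative being the lower, and not ranked at 1.0 kcal/mol or less apart. Taken at B3LYP/def2-SVP, the reaction energy is -33.3 kcal/mol in the 4-pyridyl member's case and -35.0 kcal/mol in the phenyl member's: a difference of 1.7 kcal/mol, and the phenyl member lies lower. The 4-pyridyl member's reaction energy at B3LYP-D3(BJ)/def2-SVP amounts to -35.5 kcal/mol, the phenyl member's to -37.1 kcal/mol; the phenyl member's reaction energy is the lower of the two, by 1.6 kcal/mol. Run the phenyl member's reaction forwards and the 4-pyridyl member's backwards, on paper: the energy of that exchange is the phenyl member's reaction energy less the 4-pyridyl member's. The shifts from B3LYP/def2-SVP to B3LYP-D3(BJ)/def2-SVP are -2.2 kcal/mol (the 4-pyridyl member) and -2.1 kcal/mol (the phenyl member); the difference was -1.7 kcal/mol and becomes -1.6 kcal/mol: a change of 0.1 kcal/mol. Within the class (43 counted pairs from 38 reactions), a pair's difference changes by a median of 0.7 kcal/mol, against 4.1 kcal/mol for a reaction energy alone, both as sizes; in eight pairs out of ten the change is 1.6 kcal/mol or less; a lower member can be named at B3LYP/def2-SVP in 34 pairs: at B3LYP-D3(BJ)/def2-SVP the same member is lower in 29, the other in none, and the call is too close in 5; this pair was itself counted for the class. In the case of one more pair from this class, take the difference at B3LYP-D3(BJ)/def2-SVP to be its value at B3LYP/def2-SVP: within 1.6 kcal/mol of that value eight times out of ten; in 29 of the 34 ranked pairs the lower member stays the same; for a single reaction energy the median shift is 4.1 kcal/mol: at least twice a difference's 0.7 kcal/mol; the counts compare one setting with the other and give no verdict on either level. Held against that rule, this pair's difference changes by 0.1 kcal/mol, within the rule's 1.6 kcal/mol; the ranking is the same both times: the phenyl member lies lower at B3LYP/def2-SVP and at B3LYP-D3(BJ)/def2-SVP.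

How often such an estimate holds was counted on some computed cases of the class; for further cases it may hold less often.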